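How close can someone get to this step's barrier and transition state from the drawn structures alone?

Start with what the forecaster could see: the structures, the bonds that change, the level of theory and the medium. It could see no number of the calculation, so it had no energy, no length and no charge to lean on. What it had in front of it were two molecules. Partner A is `C[C:1](N)=[O:3]`, which bears C1 and O3, and partner B is `O=[C:2](O)[OH:4]`, which bears C2 and O4. C1 carries a methyl group and an amino group, and it is double-bonded to O3. C2 carries a double-bonded oxygen and two hydroxyl groups, and O4 is the oxygen of one of them. C1-O4 forms, O3-C2 forms, C2-O4 breaks and C1-O3 drops to a single bond. In the product C1 holds the methyl group, the amino group, the hydroxyl oxygen O4 and O3, and O3 links it to C2. At the transition state the reacting atoms C1, O3, C2 and O4 form a ring of four atoms.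

Now follow the forecaster's reasoning. The forecaster reasoned that an exchange through such a ring should be costly. It argued that the oxygen lone pairs would have to attack along geometries that were far from ideal. It expected the breaking bond to stretch before the forming bonds could compensate. The forecaster judged C1 a poor electrophile because the amino group would donate into the carbonyl. It thought that C2 would be quite electrophilic and that O4 would keep its hydrogen as it left, so that no charge separation should be needed. The forecaster concluded that the balance of these factors would fix its figure for the barrier. At the transition state it expected C2-O4 to be stretched a long way. It reasoned that O3-C2 should stand somewhat beyond a simple midpoint because C2 would be the better electrophile. The forecaster argued that the step should be close to thermoneutral, so the transition state should sit in the middle of the path.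

Now to the calculation. What follows is electronic energy at ωB97M-V/def2-TZVP on geometries from B3LYP-D3(BJ)/def2-SVP in the gas phase wherever nothing else is named, with each barrier counted from the separated molecules. The path runs in one stage. For the height of this step, the calculation gives a barrier of 49.0 kcal/mol in electronic energy above the separated molecules at ωB97M-V/def2-TZVP//B3LYP-D3(BJ)/def2-SVP in the gas phase. The blind forecast of 45.0 kcal/mol for the barrier in electronic energy above the separated molecules at ωB97M-V/def2-TZVP//B3LYP-D3(BJ)/def2-SVP in the gas phase came out 4.0 kcal/mol too low.

Next, the geometry, beginning with the bond that breaks. Partner B enters with a C2-O4 distance of 1.33 Å at the reactant end of the path, and the saddle point has a C2-O4 distance of 1.72 Å at the transition state. The forecast of 1.95 Å for C2-O4 came out 0.23 Å too long.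

One of the new bonds links the two partners through O3. The product end of the path has an O3-C2 distance of 1.33 Å at the product end of the path, and the saddle point has an O3-C2 distance of 1.53 Å at the transition state. The forecast of 1.75 Å for O3-C2 came out 0.22 Å too long.

The remaining new bond closes the ring's other side. In the product it comes to a C1-O4 distance of 1.40 Å at the product end of the path, and the saddle point has a C1-O4 distance of 1.93 Å at the transition state. The motion across the barrier is a single imaginary frequency of 511i cm-1. Of the stretching of the three forming and breaking bonds in the imaginary mode, C1-O4 makes up 44%. Of the stretching of the three forming and breaking bonds in the imaginary mode, C2-O4 makes up 42%. Of the stretching of the three forming and breaking bonds in the imaginary mode, O3-C2 makes up 14%.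

Turn to the electrons. The orbitals of the separate partners place the HOMO of partner A at -6.8 eV at B3LYP-D3(BJ)/def2-SVP beside the HOMO of partner B at -8.2 eV at B3LYP-D3(BJ)/def2-SVP. Between the two partners, the gap from the HOMO of partner B to the LUMO of partner A at B3LYP-D3(BJ)/def2-SVP, 9.0 eV, is larger than the gap from the HOMO of partner A to the LUMO of partner B at B3LYP-D3(BJ)/def2-SVP, 7.5 eV. The bond orders are of Wiberg's kind, in the IAO basis and the charges are IAO charges, at B3LYP-D3(BJ)/def2-SVP. At the saddle point, partner A has given up 0.28 e of charge at the transition state, and partner B has taken up 0.28 e of charge at the transition state. The atom O3 carries -0.53 e on O3 at the reactant end of the path and -0.41 e on O3 at the transition state. The atom O4 carries -0.45 e on O4 at the reactant end of the path and -0.59 e on O4 at the transition state.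

Last comes the place of the saddle point along the path. Here the bonds themselves answer. C1-O4 has covered 37% of the way to its product bond order, and O3-C2 has covered 63% of the way to its product bond order. C2-O4 has covered 54% of the way to its product bond order. On average the three forming and breaking bonds stand at 51% of their change in bond order. The blind forecast that the transition state would be central holds: the saddle point is central.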